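The bonds to be made and broken are read from the reaction as drawn, `COc1ccc([CH2:2][C:9]Cl)cc1>>COc1ccc(/[CH:2]=[CH:9]/Cl)cc1`. The step drawn here, read from left to right, is a 1,2-shift of hydrogen in a singlet carbene. On the left stands one molecule, `COc1ccc([CH2:2][C:9]Cl)cc1`: a benzene ring with a methoxy group on one ring carbon and, on the carbon para to it, a two-carbon side chain. Within that chain, C2 is the methylene carbon attached to the ring; it bears H2 and one further hydrogen. C9 is the end of the chain and the carbene carbon. Chlorine is its one substituent, and as drawn it bears no hydrogen. On the right stands one molecule again, `COc1ccc(/[CH:2]=[CH:9]/Cl)cc1`, an alkene and an isomer of the carbene. The new bond is H2-C9, and the bond that is gone is H2-C2. C2 and C9 are directly joined, and C2-C9 rises to a double bond. On the product side, C2 bears a single hydrogen, the unlabelled one, while the former H2 stands on C9 beside the chlorine. The drawing also fixes the alkene's geometry: the ring on C2 and the chlorine on C9 stand on opposite sides of C2-C9, which makes the product the E isomer. The two reaction energies told here are taken between the reactant and the product, each at its lowest located minimum, as the product side's energy less the reactant side's; the class is one in which one molecule becomes another; everything here is at B3LYP-D3(BJ)/def2-SVP in the gas phase, the geometries and harmonic frequencies too; each species counts as an ideal gas at 1 atm, 298.15 K. A correction of +2.7 kcal/mol leads from this step's reaction energy of -64.5 kcal/mol in electronic energy to -61.8 kcal/mol in free energy. By itself the entropy term is +1.2 kcal/mol: no molecule is gained or lost, so little free motion is traded for vibration or back; the rest of the correction, +1.5 kcal/mol, is zero-point energy and thermal enthalpy. Leaving the class aside and counting all 14,077 computed steps in which one molecule becomes another, none larger than 26 non-hydrogen atoms, the corrections have their median at 0.0 kcal/mol; -1.7 kcal/mol to +2.8 kcal/mol holds four in five; for any such step of a class not counted here the electronic reaction energy stands as the estimate; margin 2.8 kcal/mol. In this class by itself 117 steps are counted: a median correction of +1.7 kcal/mol, with four in five from +0.3 kcal/mol to +2.8 kcal/mol; this step lies inside that range. With the class known, add 1.7 kcal/mol to a further step's electronic reaction energy to get the one in free energy, with a margin of 1.4 kcal/mol, that range's farthest reach from its median; a margin here is on the correction alone, not on the reaction energy's own accuracy. On this step the coarser rule adds nothing: -64.5 kcal/mol against -61.8 kcal/mol computed, 2.7 kcal/mol apart, inside the coarser rule's margin of 2.8 kcal/mol. The class's rule, worked likewise: -64.5 kcal/mol plus 1.7 kcal/mol gives -62.8 kcal/mol, 1.0 kcal/mol from the computed -61.8 kcal/mol, inside the class's margin of 1.4 kcal/mol; the nearer estimate is the class's.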